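What is the barrier of the step `C[C@@H:1]([OH:3])[C@@H:9]1O[CH2:6]1>>C[C@@H:1]1[CH2:6]O[C@H:9]1[OH:3]`, and what is to be allowed for on a next step of its class? The reactant is an epoxide: its three-membered ring holds the carbon C9, which bears one hydrogen, the methylene carbon C6 and an unlabelled oxygen, while C9 also carries a side chain through C1, and C1 bears a methyl group, one hydrogen and the hydroxyl oxygen O3. The class of this step gathers steps that start from one molecule, drawn from two public data sets and recomputed alike, in each of which, as here, a carbon-carbon bond forms, a carbon-oxygen bond forms, a carbon-carbon bond breaks and a carbon-oxygen bond breaks. In the steps of one class the same bonds change and the same ones share an atom; the members have at most 10 non-hydrogen atoms. The carbon-carbon bond that breaks is C9-C6, a bond of the epoxide ring, and the carbon-oxygen bond that breaks is C1-O3, the bond from the side chain to its hydroxyl group. In the same step the new bond O3-C9 forms and the new bond C1-C6 forms. At the saddle point the reacting atoms C1, O3, C9 and C6 form a ring of four atoms. The product is an oxetane, with a new four-membered ring of C1, C6, the oxygen of the former epoxide and C9; C9 now bears the hydroxyl group beside the ring oxygen, and C1 bears the methyl group and C6. Electronic energies in the gas phase, barriers from the minimum at the reactant end of the path; both levels on geometries from B3LYP-D3(BJ)/def2-SVP. The barrier of this step: 94.7 kcal/mol at B3LYP/def2-SVP; 94.3 kcal/mol at B3LYP-D3(BJ)/def2-SVP; the move, -0.4 kcal/mol. In its class, 95 steps computed alike, the same change comes to -0.6 kcal/mol in the median and to between -1.2 kcal/mol and 0.0 kcal/mol in eight of ten: this step lies inside that span. For a next step of this class computed alike: add the class's median to the barrier at B3LYP/def2-SVP and allow for 0.6 kcal/mol: in eight of ten or more of these steps the sum lay that near the barrier at B3LYP-D3(BJ)/def2-SVP. Left as it stands, this step's 94.7 kcal/mol at B3LYP/def2-SVP lies 0.4 kcal/mol from its barrier at B3LYP-D3(BJ)/def2-SVP; once the median is added the distance is 0.2 kcal/mol (the sum: 94.1 kcal/mol): within the allowance. This step is itself among the 95 steps counted.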